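Student: What does this nitrile ylide do in this step, and how high is the climb?

Tutor: Let us begin with the drawing: `Fc1cc(F)cc([C:5]#[N+:8][CH-:2][C:3]2=[C:7]([CH3:1])CCC2)c1>>Fc1cc(F)cc(/[CH:5]=[N:8]/[CH:2]=[C:3]2/CCC[C:7]2=[CH2:1])c1`. C5 carries a phenyl ring with two fluorine atoms and is triply bonded to N8, which bears a formal positive charge. C2, with a formal negative charge, sits between N8 and C3. C3 and C7 are the doubly bonded carbons of a five-membered ring, and C7 bears the methyl carbon C1, which carries H1.

As drawn, from left to right, this step is a [1,6] shift of hydrogen from a methyl group, cis to the dipole on the far carbon of the vinyl group, to the nitrile carbon of a C-vinyl nitrile ylide, giving a 2-azatriene.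

Reading the two sides, H1-C5 forms and H1-C1 breaks. In the same step C1-C7 rises to a double bond, C3-C2 rises to a double bond, C7-C3 drops to a single bond, and C5-N8 drops from a triple to a double bond. So what is open? How long are the two bonds to H1 at the transition state, how far has each come, and where does that point lie between the two ends?

In the optimised structures one finds an H1-C1 distance of 1.10 Å at the reactant end of the path and an H1-C5 distance of 1.11 Å at the product end of the path. The saddle point between them shows 1.43 Å for H1-C5 and 1.30 Å for H1-C1 at the transition state.

To follow how far each bond has come, note that by bond order is meant the Wiberg bond order in the IAO basis, by charge the IAO charge, at B3LYP-D3(BJ)/def2-SVP. The saddle point has a bond order of 0.39 for H1-C5 at the transition state and a bond order of 0.54 for H1-C1. H1-C5 has covered 42% of the way to its product bond order, and H1-C1 has covered 44% of the way to its product bond order. H1-C1 and H1-C5 are about equally far along at the transition state. The calculation also gives a synchronicity of 0.99 at the transition state.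

What charge does H1 carry on its way across? The computed values are a charge of 0.13 e on H1 at the reactant end of the path and a charge of 0.12 e on H1 at the transition state.

And the carbon frame around it? This saddle point has a bond order of 1.24 for C1-C7, a bond order of 1.27 for C3-C2 and a bond order of 1.50 for C7-C3.

Where on the path are we, then? The two forming and breaking bonds have made 43% of their change in bond order on average. This is a central transition state, and the path has a single stage.

Now your second question, the height of the climb. The setting, unless another is named: free energy (low modes after Grimme, 1 atm), ωB97X-D/def2-SVP//B3LYP-D3(BJ)/def2-SVP, the gas phase, with a barrier measured from the minimum at the reactant end of the path. The step needs a barrier that comes to 12.5 kcal/mol above the minimum at the reactant end of the path, in free energy (low modes after Grimme, 1 atm) at ωB97X-D/def2-SVP//B3LYP-D3(BJ)/def2-SVP in the gas phase. Where does it end? The step closes with a reaction energy of -19.2 kcal/mol between the minima at the two ends of the path, in free energy (low modes after Grimme, 1 atm) at ωB97X-D/def2-SVP//B3LYP-D3(BJ)/def2-SVP in the gas phase.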